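`C=[CH:4][O:3][CH2:7][O:2]N`

Notes to self on the bond bookkeeping. C4-O2 forms, C4-O3 breaks, C7-O2 breaks. C7-O3 is drawn single in the reactant and double in the product, so it rises to a double bond. The whole step is `C=[CH:4][O:3][CH2:7][O:2]N>>[O:3]=[CH2:7].C=[CH:4][O:2]N`.

Reading the reactant `C=[CH:4][O:3][CH2:7][O:2]N`: C4 is the inner carbon of the vinyl group and is bonded to O3. O3 goes on to the methylene carbon C7, and C7 carries O2, which bears the amino group. So C4, O3, C7 and O2 already make a chain of three bonds, and the one missing link is C4-O2. Once that link is made and the two old links are given up, O3 and C7 leave as `[CH2:7]=[O:3]`, and the vinyl group now holds the aminooxy oxygen directly, giving `C=[CH:4][O:2]N`. In effect the methylene unit with its oxygen is cut out of the middle of the chain. At the saddle point the reacting atoms form a ring of four atoms, namely C4, O3, C7 and O2.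

Questions to keep in mind. How high is the barrier for this exchange? How much does that number move when the same structures are handed to other levels? And what does the dispersion term do to it?

Convention for everything below: the level is B3LYP-D3(BJ)/def2-SVP in the gas phase and the energies are given in electronic energy, unless something else is named; a barrier is counted from the minimum at the reactant end of the path.

Barriers next, one level after another. The calculation gives a 71.4 kcal/mol barrier in electronic energy above the minimum at the reactant end of the path at B3LYP-D3(BJ)/def2-SVP in the gas phase. Leaving the dispersion term out, it gives a 72.1 kcal/mol barrier in electronic energy above the minimum at the reactant end of the path at B3LYP/def2-SVP//B3LYP-D3(BJ)/def2-SVP in the gas phase. Next in the row comes a 74.1 kcal/mol barrier in electronic energy above the minimum at the reactant end of the path at M06-2X/def2-TZVP//B3LYP-D3(BJ)/def2-SVP in the gas phase. The remaining level gives a 71.4 kcal/mol barrier in electronic energy above the minimum at the reactant end of the path at ωB97M-V/def2-TZVP//B3LYP-D3(BJ)/def2-SVP in the gas phase.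

Reaction energies, same order of levels. At the geometry's own level the calculation gives a reaction energy in electronic energy between the minima at the two ends of the path at B3LYP-D3(BJ)/def2-SVP in the gas phase that comes to 15.0 kcal/mol. For the variant free of the dispersion term it gives a reaction energy in electronic energy between the minima at the two ends of the path at B3LYP/def2-SVP//B3LYP-D3(BJ)/def2-SVP in the gas phase that comes to 14.7 kcal/mol. Then comes a reaction energy in electronic energy between the minima at the two ends of the path at M06-2X/def2-TZVP//B3LYP-D3(BJ)/def2-SVP in the gas phase that comes to 17.3 kcal/mol. The row closes with a reaction energy in electronic energy between the minima at the two ends of the path at ωB97M-V/def2-TZVP//B3LYP-D3(BJ)/def2-SVP in the gas phase that comes to 15.4 kcal/mol.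

Now the shifts against the geometry's own level. On the dispersion question, the calculation says that at B3LYP-D3(BJ)/def2-SVP, in electronic energy, the D3(BJ) dispersion term moves the barrier, counted from the minimum at the reactant end of the path, by 0.7 kcal/mol, which counts as about the same. For the next level in the row, in electronic energy in the gas phase, the change from B3LYP-D3(BJ)/def2-SVP to M06-2X/def2-TZVP//B3LYP-D3(BJ)/def2-SVP raises the barrier, counted from the minimum at the reactant end of the path, by 2.7 kcal/mol. For the remaining one, in electronic energy in the gas phase, the change from B3LYP-D3(BJ)/def2-SVP to ωB97M-V/def2-TZVP//B3LYP-D3(BJ)/def2-SVP moves the barrier, counted from the minimum at the reactant end of the path, by 0.0 kcal/mol, which counts as about the same.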